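In `COC(=O)[CH:4]=[N+:8]=[N-:3]`, C4 carries one hydrogen and the methyl ester group, whose carbonyl carbon sits directly on it. C4 is double-bonded to N8, which bears a formal plus charge, and the terminal N3 bears a formal minus charge. In `CC[CH:9]=[S:7]`, C9 carries one hydrogen and an ethyl group and is double-bonded to the terminal S7. The product as drawn is `CC[C@@H:9]1[N:3]=[N:8][C@H:4](C(=O)OC)[S:7]1`.

The step drawn here, read from left to right, is a 1,3-dipolar cycloaddition of a diazo compound to a thiocarbonyl group.

The two ends of the diazo unit's chain, C4 and N3, each gain a partner from the thiocarbonyl group: C4-S7 forms and N3-C9 forms. C4-N8 drops to a single bond, and S7-C9 drops to a single bond. The formal charges on N8 and N3 are gone from the drawing of the product. What is new there is a five-membered ring, in which S7 bridges C4 and C9 and the two nitrogens span the other side. C4 now bears S7, N8, its hydrogen and the ester group; C9 bears S7, N3, its hydrogen and the ethyl group, and both are drawn as stereocentres.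

The geometries come from B3LYP-D3(BJ)/def2-SVP; the barriers, electronic energies in the gas phase, count from the separated molecules.

11.1 kcal/mol at B3LYP/def2-SVP, 3.1 kcal/mol at B3LYP-D3(BJ)/def2-SVP: this step's barrier moves by -8.0 kcal/mol between the two.

For that change the class's median is -8.4 kcal/mol over 41 steps computed alike; eight of ten lie between -9.2 kcal/mol and -6.5 kcal/mol; this step lies inside that span.

An estimate for a next step of the class computed alike: its barrier at B3LYP/def2-SVP and the class's median on top, 1.9 kcal/mol either way, for the barrier at B3LYP-D3(BJ)/def2-SVP; eight of ten or more of the counted steps bear that out.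

Taken as it is, this step's barrier at B3LYP/def2-SVP misses the one at B3LYP-D3(BJ)/def2-SVP by 8.0 kcal/mol; with the median added it reads 2.7 kcal/mol and misses by 0.4 kcal/mol: within the allowance.

This step is not among the 41 steps counted.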